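Two bonds have to be made in `N#CC[N:1]=[N+:2]=[N-:4].CN(C)[C:7]#[C:6]C>>CN(C)[c:7]1[n:1](CC#N)[n:2][n:4][c:6]1C`: N1-C7 and N4-C6. As drawn, from left to right, this step is a 1,3-dipolar cycloaddition of an azide to an alkyne. The azide `N#CC[N:1]=[N+:2]=[N-:4]` is a chain of three nitrogen atoms, N1, N2 and N4, with a formal positive charge on N2 and a formal negative charge on N4. N1 is the substituted end of this chain: it bears a methylene group, and that methylene group carries a cyano group. The alkyne `C[C:6]#[C:7]N(C)C` holds the triple bond C7-C6; C7 bears a dimethylamino group through its nitrogen, and C6 bears a methyl group. No bond has to be broken outright: the triple bond C7-C6 becomes a ring bond, and N1-N2 and N2-N4, drawn double in the azide, become ring bonds as well. The product `C[c:6]1[n:4][n:2][n:1](CC#N)[c:7]1N(C)C` is new in its five-membered triazole ring of N1, N2, N4, C6 and C7, drawn without formal charges; in it N1 bears the cyanomethyl group, C7 the dimethylamino group and C6 the methyl group. Both barriers are electronic energies in the gas phase, counted from the complex of the two partners, on geometries from B3LYP-D3(BJ)/def2-SVP. The barrier of this step: 9.9 kcal/mol at B3LYP-D3(BJ)/def2-SVP; 11.3 kcal/mol at B3LYP-D3(BJ)/def2-TZVP; the move, +1.4 kcal/mol. Its class, 93 steps computed alike, has a median of +1.9 kcal/mol for that change, with eight of ten from +1.3 kcal/mol to +2.4 kcal/mol: this step lies inside that span. Take what B3LYP-D3(BJ)/def2-SVP gives for the barrier of a next step computed alike, add the class's median, and the result estimates the B3LYP-D3(BJ)/def2-TZVP barrier within an allowance of 0.6 kcal/mol: of the steps counted, eight of ten or more bear that out. Left as they are, this step's two barriers are 1.4 kcal/mol apart; after the median is added the sum, 11.8 kcal/mol, stands 0.5 kcal/mol away, within the allowance. This step is itself among the 93 steps counted.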